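`FC(F)(F)[C:9]([O:5][CH2:2][CH:1]=[CH2:8])=[S:4]`

A trifluoromethyl group stands on C9, which holds S4 by a double bond and O5 by a single bond. O5 carries an allyl chain through its methylene end C2, and the chain runs on through C1 to the terminal carbon C8. The reaction as drawn is `FC(F)(F)[C:9]([O:5][CH2:2][CH:1]=[CH2:8])=[S:4]>>FC(F)(F)[C:9](=[O:5])[S:4][CH2:8][CH:1]=[CH2:2]`. S4-C8 forms and O5-C2 breaks. C9-O5 rises to a double bond, C2-C1 rises to a double bond, S4-C9 drops to a single bond and C1-C8 drops to a single bond. The step drawn here, read from left to right, is a concerted [3,3] rearrangement of an O-allylic thiono compound to the S-allylic thiolo compound. S4, C9, O5, C2, C1 and C8 make up the ring of six atoms at the transition state, and its shape is a boat.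

The forecaster reasoned that the large, soft sulfur would readily accept the new bond to C8. It reasoned that the weak bond from O5 to the allyl group would break easily. The forecaster expected the trifluoromethyl group on C9 to lower the barrier by polarising the thiocarbonyl. The boat shape should add eclipsing across the ring and should raise the barrier. On the energy of the whole step, the forecaster judged the carbon-oxygen double bond gained to be stronger than the carbon-sulfur double bond lost. It thought the single bonds exchanged would be roughly comparable, which is probably mistaken, as a carbon-oxygen single bond is usually markedly stronger than a carbon-sulfur one. It mistakenly expected the trifluoromethyl group to stabilise the carbonyl of the product, whereas this electron-withdrawing group destabilises an adjacent carbonyl. On the forecaster's reasoning, the step should therefore be exothermic.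

For the numbers from here on, unless something else is named, an energy here is an electronic energy at ωB97M-V/def2-TZVP on geometries from B3LYP-D3(BJ)/def2-SVP in the gas phase, and a barrier is counted from the reactant at its lowest located minimum. The calculation arrives at a 29.4 kcal/mol barrier in electronic energy above the reactant at its lowest located minimum at ωB97M-V/def2-TZVP//B3LYP-D3(BJ)/def2-SVP in the gas phase. The blind forecast of 28.0 kcal/mol for the barrier in electronic energy above the reactant at its lowest located minimum at ωB97M-V/def2-TZVP//B3LYP-D3(BJ)/def2-SVP in the gas phase lies 1.4 kcal/mol under the calculated value and counts as a hit.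

The same saddle point carries other numbers in other kinds of energy. Zero-point energy enters next, with a 27.9 kcal/mol barrier in electronic energy with zero-point energy above the reactant at its lowest located minimum at ωB97M-V/def2-TZVP//B3LYP-D3(BJ)/def2-SVP in the gas phase. Enthalpy comes to a 27.6 kcal/mol barrier in enthalpy above the reactant at its lowest located minimum at ωB97M-V/def2-TZVP//B3LYP-D3(BJ)/def2-SVP in the gas phase. The harmonic free energy stands at a 28.7 kcal/mol barrier in free energy (harmonic, 1 atm) above the reactant at its lowest located minimum at ωB97M-V/def2-TZVP//B3LYP-D3(BJ)/def2-SVP in the gas phase. Treating the low modes after Grimme yields a 28.4 kcal/mol barrier in free energy (low modes after Grimme, 1 atm) above the reactant at its lowest located minimum at ωB97M-V/def2-TZVP//B3LYP-D3(BJ)/def2-SVP in the gas phase. For a dissolved species, the standard state of a free energy is a fixed reference concentration in place of a reference pressure. The harmonic treatment on that footing comes to a 28.7 kcal/mol barrier in free energy (harmonic, 1 M) above the reactant at its lowest located minimum at ωB97M-V/def2-TZVP//B3LYP-D3(BJ)/def2-SVP in the gas phase. The low-mode treatment on the same footing comes to a 28.4 kcal/mol barrier in free energy (low modes after Grimme, 1 M) above the reactant at its lowest located minimum at ωB97M-V/def2-TZVP//B3LYP-D3(BJ)/def2-SVP in the gas phase.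

The level of theory is the next thing to vary. With the saddle point and the minima on both sides kept as optimised at B3LYP-D3(BJ)/def2-SVP, the barrier in electronic energy above the reactant at its lowest located minimum in the gas phase comes to 24.9 kcal/mol at B3LYP-D3(BJ)/def2-SVP, 23.7 kcal/mol at B3LYP-D3(BJ)/6-31G(d), 31.3 kcal/mol at M06-2X/6-31G(d), 30.6 kcal/mol at M06-2X/def2-TZVP and 29.4 kcal/mol at ωB97M-V/def2-TZVP. Set against the geometry's own level, going from B3LYP-D3(BJ)/def2-SVP to B3LYP-D3(BJ)/6-31G(d)//B3LYP-D3(BJ)/def2-SVP, in electronic energy in the gas phase, lowers the barrier, counted from the reactant at its lowest located minimum, by 1.2 kcal/mol. In the same comparison, going from B3LYP-D3(BJ)/def2-SVP to M06-2X/6-31G(d)//B3LYP-D3(BJ)/def2-SVP, in electronic energy in the gas phase, raises the barrier, counted from the reactant at its lowest located minimum, by 6.4 kcal/mol. Likewise, going from B3LYP-D3(BJ)/def2-SVP to M06-2X/def2-TZVP//B3LYP-D3(BJ)/def2-SVP, in electronic energy in the gas phase, raises the barrier, counted from the reactant at its lowest located minimum, by 5.7 kcal/mol.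

The step ends at the product `C=CCSC(=O)C(F)(F)F`. The path has a reaction energy of -12.7 kcal/mol in electronic energy between the minima at the two ends of the path at ωB97M-V/def2-TZVP//B3LYP-D3(BJ)/def2-SVP in the gas phase. The step shows a reaction energy of -12.7 kcal/mol in electronic energy between the separate, relaxed molecules of the two sides at ωB97M-V/def2-TZVP//B3LYP-D3(BJ)/def2-SVP in the gas phase. The geometry's level yields a reaction energy of -11.4 kcal/mol in electronic energy between the minima at the two ends of the path at B3LYP-D3(BJ)/def2-SVP in the gas phase. The blind forecast of -24.0 kcal/mol for the reaction energy in electronic energy between the separate, relaxed molecules of the two sides at ωB97M-V/def2-TZVP//B3LYP-D3(BJ)/def2-SVP in the gas phase lies 11.3 kcal/mol under the calculated value.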